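`[CH2:3]=[CH:2][CH:8]=[CH2:4].COC(=O)C[CH:5]=[O:1]`

Notes to self on what "the barrier" means for this step. Start with the drawing. C5 is an aldehyde carbon, double-bonded to O1, and its neighbour on the chain is a methylene that carries the ester group. C3 and C4 are bare methylene ends of a four-carbon chain, with C2 and C8 between them and no substituent anywhere on it.

As drawn: `[CH2:3]=[CH:2][CH:8]=[CH2:4].COC(=O)C[CH:5]=[O:1]>>COC(=O)C[C@H:5]1[CH2:3][CH:2]=[CH:8][CH2:4][O:1]1`.

As drawn, from left to right, this step is a hetero-Diels-Alder reaction of a diene with a heterodienophile.

C3-C5 and C4-O1 form, closing a six-membered ring through O1. C2-C8 rises to a double bond, while C3-C2, C8-C4 and C5-O1 each drop to a single bond.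

A carbonyl partner should react less readily with an unactivated diene than a simple alkene would. The forecaster reasoned that the ester group should pull inductively on C5, and that this should lower the barrier slightly. The forecaster expected the barrier to stand above that of an all-carbon case. The forecaster reasoned that trading a carbon-oxygen pi bond and a carbon-carbon pi bond for two new single bonds should be clearly downhill. It expected less release than in an all-carbon case because the carbonyl pi bond is strong.

The setting, unless another is named: electronic energy, ωB97M-V/def2-TZVP//B3LYP-D3(BJ)/def2-SVP, the gas phase, with a barrier measured from the separated molecules.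

The calculation gives a barrier of 24.1 kcal/mol above the separated molecules, in electronic energy at ωB97M-V/def2-TZVP//B3LYP-D3(BJ)/def2-SVP in the gas phase.

The blind forecast of 26.0 kcal/mol for the barrier in electronic energy above the separated molecules at ωB97M-V/def2-TZVP//B3LYP-D3(BJ)/def2-SVP in the gas phase proved 1.9 kcal/mol too high, which counts as a hit.

Now up the ladder of energy kinds. Next comes a barrier of 26.9 kcal/mol above the separated molecules, in electronic energy with zero-point energy at ωB97M-V/def2-TZVP//B3LYP-D3(BJ)/def2-SVP in the gas phase.

The next rung is heat content at constant pressure: thermal motion and the pressure-volume term count at both ends of the climb.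

For enthalpy, the step has a barrier of 25.5 kcal/mol above the separated molecules, in enthalpy at ωB97M-V/def2-TZVP//B3LYP-D3(BJ)/def2-SVP in the gas phase.

The harmonic treatment of free energy gives a barrier of 40.5 kcal/mol above the separated molecules, in free energy (harmonic, 1 atm) at ωB97M-V/def2-TZVP//B3LYP-D3(BJ)/def2-SVP in the gas phase.

Low modes after Grimme give a barrier of 40.6 kcal/mol above the separated molecules, in free energy (low modes after Grimme, 1 atm) at ωB97M-V/def2-TZVP//B3LYP-D3(BJ)/def2-SVP in the gas phase.

The other standard state gives a barrier of 38.7 kcal/mol above the separated molecules, in free energy (low modes after Grimme, 1 M) at ωB97M-V/def2-TZVP//B3LYP-D3(BJ)/def2-SVP in the gas phase.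

Its harmonic counterpart is a barrier of 38.6 kcal/mol above the separated molecules, in free energy (harmonic, 1 M) at ωB97M-V/def2-TZVP//B3LYP-D3(BJ)/def2-SVP in the gas phase.

Now where the step leads. The path ends with a reaction energy of -27.6 kcal/mol between the minima at the two ends of the path, in electronic energy at ωB97M-V/def2-TZVP//B3LYP-D3(BJ)/def2-SVP in the gas phase.

The path also has a reaction energy of -25.2 kcal/mol between the minima at the two ends of the path, in electronic energy at B3LYP-D3(BJ)/def2-SVP in the gas phase.

The step has a reaction energy of -28.4 kcal/mol between the separate, relaxed molecules of the two sides, in electronic energy at ωB97M-V/def2-TZVP//B3LYP-D3(BJ)/def2-SVP in the gas phase.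

The blind forecast of -22.0 kcal/mol for the reaction energy in electronic energy between the separate, relaxed molecules of the two sides at ωB97M-V/def2-TZVP//B3LYP-D3(BJ)/def2-SVP in the gas phase proved 6.4 kcal/mol too high.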